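The question is which bonds change in the step `[CH:1]#[N+:2][CH2-:8].CCS[CH:4]=[CH2:3]>>CCS[C@H:4]1[CH:1]=[N:2][CH2:8][CH2:3]1`, and where its barrier stands among the steps of its class. On the alkene `[CH2:3]=[CH:4]SCC`, C4 carries an ethylthio group through sulfur and one hydrogen, while C3 is a methylene end; in `[CH:1]#[N+:2][CH2-:8]`, C1 carries one hydrogen and a triple bond to the positively charged N2, and C8 is a methylene carbon with the negative charge. As drawn, from left to right, this step is a 1,3-dipolar cycloaddition of a nitrile ylide to an alkene. Two new bonds form: C1-C4, from the hydrogen-bearing end of the ylide to the sulfur-bearing alkene carbon, and C8-C3, from the methylene end of the ylide to the methylene end of the alkene. C4-C3 drops to a single bond, and the carbon-nitrogen triple bond becomes a double bond. New in the product `CCS[C@H:4]1[CH:1]=[N:2][CH2:8][CH2:3]1` is a neutral five-membered ring of four carbons and one nitrogen, in which C4 bears the ethylthio group and one hydrogen, C1 one hydrogen and the double bond to N2, and C8 and C3 two hydrogens each. Both barriers are electronic energies in the gas phase, counted from the separated molecules, on geometries from B3LYP-D3(BJ)/def2-SVP. This step's barrier is 10.7 kcal/mol at B3LYP/def2-SVP and 4.4 kcal/mol at B3LYP-D3(BJ)/def2-SVP: it moves by -6.3 kcal/mol. For that change the class's median is -7.1 kcal/mol over 105 steps computed alike; eight of ten lie between -8.1 kcal/mol and -6.3 kcal/mol; this step lies at the upper edge of that span. For a next step computed alike expect the barrier at B3LYP-D3(BJ)/def2-SVP within 1.0 kcal/mol of its barrier at B3LYP/def2-SVP plus the class's median: eight of ten or more of the counted steps lay inside. With nothing added this step's barriers at B3LYP/def2-SVP and at B3LYP-D3(BJ)/def2-SVP lie 6.3 kcal/mol apart; the sum with the median, 3.6 kcal/mol, is 0.8 kcal/mol off, within the allowance. The 105 steps counted include this step.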